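`[CH:1]#[N+:6][CH2-:2].CC(=O)O[CH:7]=[C:4](C)C`

Start with the bonds, and keep your eye on the atom labels. Two new bonds have to be made: C1-C4 forms and C2-C7 forms. No bond is broken outright. The alkene bond C4-C7 drops to a single bond and the triple bond C1-N6 drops to a double bond, as you can read from the drawn structures.

Who brings which atom? One molecule is `[CH:1]#[N+:6][CH2-:2]`. It carries C1, N6 and C2 in a row, with a formal positive charge on N6 and a formal negative charge on C2. The other molecule is `CC(=O)O[CH:7]=[C:4](C)C`. Its double bond joins C7, which bears the acetoxy group, to C4, which bears two methyl groups. Join C1 to C4 and C2 to C7 and a ring closes. You get `CC(=O)O[C@@H:7]1[CH2:2][N:6]=[CH:1][C:4]1(C)C`, a five-membered ring in which C4 with its two methyl groups is the neighbour of C1, and C7 with its acetoxy group is the neighbour of C2.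

Now think about what a barrier for this step means. The saddle point and the minima on both sides were optimised at B3LYP-D3(BJ)/def2-SVP, and every other level you will meet is a single point on those same structures. What is open, then? How high is the barrier at the level that found the structures? What does each other level make of the same saddle point? And by how much, and which way, does each differ from the starting level?

A convention before any number: barriers are counted from the separated molecules; unless something else is named they are given in electronic energy, in the gas phase, at B3LYP-D3(BJ)/def2-SVP.

For the starting level itself, the class can write down a barrier of 8.0 kcal/mol in electronic energy above the separated molecules at B3LYP-D3(BJ)/def2-SVP in the gas phase. Take away the dispersion term from the name and keep the basis set, and the result is a barrier of 15.9 kcal/mol in electronic energy above the separated molecules at B3LYP/def2-SVP//B3LYP-D3(BJ)/def2-SVP in the gas phase. Put the term back and change the basis set, and you find a barrier of 6.5 kcal/mol in electronic energy above the separated molecules at B3LYP-D3(BJ)/6-31G(d)//B3LYP-D3(BJ)/def2-SVP in the gas phase. The next basis set in line yields a barrier of 9.9 kcal/mol in electronic energy above the separated molecules at B3LYP-D3(BJ)/def2-TZVP//B3LYP-D3(BJ)/def2-SVP in the gas phase. What about the remaining level? It comes out with a barrier of 10.6 kcal/mol in electronic energy above the separated molecules at ωB97M-V/def2-TZVP//B3LYP-D3(BJ)/def2-SVP in the gas phase.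

Reaction energies have a paragraph of their own. At the starting level the calculation has a reaction energy of -67.9 kcal/mol in electronic energy between the separate, relaxed molecules of the two sides at B3LYP-D3(BJ)/def2-SVP in the gas phase. Then, in the same order of levels, come a reaction energy of -59.6 kcal/mol in electronic energy between the separate, relaxed molecules of the two sides at B3LYP/def2-SVP//B3LYP-D3(BJ)/def2-SVP in the gas phase and a reaction energy of -71.6 kcal/mol in electronic energy between the separate, relaxed molecules of the two sides at B3LYP-D3(BJ)/6-31G(d)//B3LYP-D3(BJ)/def2-SVP in the gas phase. The two remaining entries are a reaction energy of -63.7 kcal/mol in electronic energy between the separate, relaxed molecules of the two sides at B3LYP-D3(BJ)/def2-TZVP//B3LYP-D3(BJ)/def2-SVP in the gas phase and a reaction energy of -75.8 kcal/mol in electronic energy between the separate, relaxed molecules of the two sides at ωB97M-V/def2-TZVP//B3LYP-D3(BJ)/def2-SVP in the gas phase.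

Now the shifts of the barrier, in that same order. Going from B3LYP-D3(BJ)/def2-SVP to B3LYP/def2-SVP//B3LYP-D3(BJ)/def2-SVP, in electronic energy in the gas phase, raises the barrier, counted from the separated molecules, by 7.8 kcal/mol. Going from B3LYP-D3(BJ)/def2-SVP to B3LYP-D3(BJ)/6-31G(d)//B3LYP-D3(BJ)/def2-SVP, in electronic energy in the gas phase, lowers the barrier, counted from the separated molecules, by 1.6 kcal/mol. Going from B3LYP-D3(BJ)/def2-SVP to B3LYP-D3(BJ)/def2-TZVP//B3LYP-D3(BJ)/def2-SVP, in electronic energy in the gas phase, raises the barrier, counted from the separated molecules, by 1.9 kcal/mol. And to finish, going from B3LYP-D3(BJ)/def2-SVP to ωB97M-V/def2-TZVP//B3LYP-D3(BJ)/def2-SVP, in electronic energy in the gas phase, raises the barrier, counted from the separated molecules, by 2.6 kcal/mol.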